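`C[N:7]([C:2]#N)[C@H:9](C)[N:1](C)N`

Start with the bonds that have to be made and broken, N1-C2, N7-C2 and C9-N1, and read them off the reaction as drawn: `C[N:7]([C:2]#N)[C@H:9](C)[N:1](C)N>>C/[N:7]=[CH:9]/C.C[N:1](N)[C:2]#N`. The steps classed with this one are steps that start from one molecule, taken from a public data set and computed anew; they share one pattern of bonds with it: a carbon-nitrogen bond forms, two carbon-nitrogen bonds break and a carbon-nitrogen single bond becomes a double bond. For the class it counts which bonds change and which of them share an atom, nothing else in the molecule; no member has more than 10 non-hydrogen atoms.

What do you have in the reactant? You have one open-chain molecule built round C9, a stereocentre that bears a hydrogen, a methyl group and two nitrogens. One of these nitrogens, N7, carries a methyl group and the cyano group whose carbon is C2. The other, N1, carries a methyl group and an amino group, which gives you a hydrazine unit on one side of C9 and a cyanamide unit on the other. What has to happen to these atoms? N7-C2 breaks, C9-N1 breaks, the new bond N1-C2 forms, and C9-N7 rises to a double bond. At the saddle point the reacting atoms N1, C2, N7 and C9 form a ring of four atoms. Where does that leave you? You end with two molecules: an imine whose C9 now bears a hydrogen and a methyl group beside its double bond to N7, and a cyanamide in which N1 now holds the cyano group.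

Both barriers are electronic energies in the gas phase, counted from the minimum at the reactant end of the path, on geometries from B3LYP-D3(BJ)/def2-SVP. The barrier of this step: 67.8 kcal/mol at M06-2X/def2-TZVP; 66.3 kcal/mol at ωB97M-V/def2-TZVP; the move, -1.5 kcal/mol. The 162 steps of its class computed alike show -1.2 kcal/mol in the median for that change, eight of ten between -1.9 kcal/mol and -0.5 kcal/mol: this step lies inside that span. What carries over to a next step computed alike is the barrier at M06-2X/def2-TZVP plus the class's median, with an allowance of 0.7 kcal/mol, as an estimate of the barrier at ωB97M-V/def2-TZVP: the sum lay that near in eight of ten or more of the steps counted. For this step the sum of 67.8 kcal/mol and the median is 66.6 kcal/mol; the barrier at ωB97M-V/def2-TZVP is 66.3 kcal/mol, 0.3 kcal/mol away, within the allowance; without the median the distance is 1.5 kcal/mol. The 162 steps counted include this step.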